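I start with what is drawn. The reaction as written is `C[Si](C)(C)[CH:8]=[N+:9]=[N-:1].COC(=O)C[C:4]#[CH:3]>>COC(=O)C[C:4]1=[CH:3][N:1]=[N:9][C@@H:8]1[Si](C)(C)C`. C8 is the diazo carbon. It carries a hydrogen and the trimethylsilyl group. N9 is bonded to C8 and has the positive formal charge. N1 is the terminal nitrogen and has the negative one. On the other partner, C3 is the alkyne end with its hydrogen. C4 is the inner alkyne carbon. It carries a methylene group, and that methylene leads on to the methyl ester group.

Now I match the ends. C8 goes to C4, and C8-C4 forms. N1 goes to C3, and N1-C3 forms. The product has a ring of five atoms: C4, C3, N1, N9 and C8. C8-N9 drops to a single bond. C4-C3 is triple on the left and double on the right. So the carbon with the silyl group ends up next to the carbon with the ester side chain.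

The step drawn here, read from left to right, is a 1,3-dipolar cycloaddition of a diazo compound to an alkyne.

At the saddle point, the reacting atoms C8, N9, N1, C3 and C4 form a ring of five atoms. The saddle point and the minima on both sides were optimised at B3LYP-D3(BJ)/def2-SVP. Every other level here is a single point on those geometries.

What is open? How high is the barrier at the geometry's own level? What does each single point give for the barrier and for the reaction energy?

I turn to the energies. What follows is electronic energy at B3LYP-D3(BJ)/def2-SVP in the gas phase, with each barrier counted from the separated molecules, wherever nothing else is named. The calculation finds a barrier of 11.8 kcal/mol at B3LYP-D3(BJ)/def2-SVP in the gas phase, in electronic energy, above the separated molecules. For the step as a whole I get a reaction energy of -59.4 kcal/mol at B3LYP-D3(BJ)/def2-SVP in the gas phase, in electronic energy, between the separate, relaxed molecules of the two sides.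

Now I take the first single point. The saddle point comes out with a barrier of 19.3 kcal/mol at M06-2X/def2-TZVP//B3LYP-D3(BJ)/def2-SVP in the gas phase, in electronic energy, above the separated molecules. In electronic energy in the gas phase, the change from B3LYP-D3(BJ)/def2-SVP to M06-2X/def2-TZVP//B3LYP-D3(BJ)/def2-SVP raises the barrier, counted from the separated molecules, by 7.5 kcal/mol. For the two ends of the step I now have a reaction energy of -54.2 kcal/mol at M06-2X/def2-TZVP//B3LYP-D3(BJ)/def2-SVP in the gas phase, in electronic energy, between the separate, relaxed molecules of the two sides.

One single point remains. Here the saddle point comes out with a barrier of 11.7 kcal/mol at PBE0-D3(BJ)/def2-SVP//B3LYP-D3(BJ)/def2-SVP in the gas phase, in electronic energy, above the separated molecules. In electronic energy in the gas phase, the change from B3LYP-D3(BJ)/def2-SVP to PBE0-D3(BJ)/def2-SVP//B3LYP-D3(BJ)/def2-SVP moves the barrier, counted from the separated molecules, by 0.1 kcal/mol: the two values count as about the same. The two ends of the step give a reaction energy of -68.4 kcal/mol at PBE0-D3(BJ)/def2-SVP//B3LYP-D3(BJ)/def2-SVP in the gas phase, in electronic energy, between the separate, relaxed molecules of the two sides.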